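`C1CC1[C:1]#[N+:2][O-:9].C[C:8](C)=[CH2:6]>>C[C:8]1(C)[C:1](C2CC2)=[N:2][O:9][CH2:6]1`

`[CH:1]#[N+:2][O-:9].C[C:8](C)=[CH2:6]>>C[C:8]1(C)[CH:1]=[N:2][O:9][CH2:6]1`

Taken from left to right as drawn, the one reaction is a 1,3-dipolar cycloaddition of a nitrile oxide to an alkene and so is the other.

One group separates the two reactions: the cyclopropyl member has a cyclopropyl group on C1, and the hydrogen member has a hydrogen atom there. The left-hand side of each reaction holds two separate molecules. One is the nitrile oxide, a chain of C1, N2 and O9 with a triple bond C1-N2, a positive formal charge on N2 and a negative formal charge on O9. The other is the same alkene in both members: its double bond C8-C6 joins a methylene end, C6, to C8, which bears two methyl groups. The right-hand side of each reaction holds one neutral molecule, built around a five-membered ring of C1, N2, O9, C6 and C8. Two bonds form in each reaction, C1-C8 and O9-C6. C1-N2 drops to a double bond, C8-C6 drops to a single bond, and both formal charges are gone. The changed group stands directly on C1 on both sides of the drawing: at the carbon end of the nitrile oxide on the left, and on a ring atom on the right. C1 is thus itself an atom whose bonds change.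

Reactants and products keep the structures optimised at B3LYP-D3(BJ)/def2-SVP, at whichever level their energy is computed; the reaction energies compared are electronic ones, for the gas phase; lower means more negative or less positive, and a lower member is named only where the two differ by more than 1.0 kcal/mol; a reaction energy is, for both members, the difference between the separate, relaxed molecules of the two sides, left-hand side subtracted from right-hand side.

At B3LYP/def2-SVP the reaction energy of the cyclopropyl member is -32.8 kcal/mol and that of the hydrogen member -34.6 kcal/mol: a difference of 1.8 kcal/mol, and the hydrogen member lies lower.

The reaction energies at B3LYP-D3(BJ)/def2-SVP are -40.6 kcal/mol (the cyclopropyl member) and -39.8 kcal/mol (the hydrogen member); the two differ by 0.8 kcal/mol: too close to call.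

The hydrogen member's reaction energy less the cyclopropyl member's equals the energy of an exchange on paper, in which the hydrogen member's reaction runs forwards and the cyclopropyl member's backwards.

The shifts from B3LYP/def2-SVP to B3LYP-D3(BJ)/def2-SVP are -7.8 kcal/mol (the cyclopropyl member) and -5.2 kcal/mol (the hydrogen member): the difference goes from -1.8 kcal/mol to +0.8 kcal/mol, a change of 2.6 kcal/mol.

For 865 pairs from 961 reactions of the class, signs aside, the median is 7.4 kcal/mol for a reaction energy's shift and 0.6 kcal/mol for a difference's change, and 1.3 kcal/mol bounds the change in eight pairs out of ten; ranking is possible at B3LYP/def2-SVP for 597 pairs: at B3LYP-D3(BJ)/def2-SVP the ranking comes out the same in 528, opposite in 8, too close to call in 61; this pair was itself counted.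

For a pair of the class that was not counted, no correction is applied: the difference at B3LYP/def2-SVP is taken over at B3LYP-D3(BJ)/def2-SVP, and eight times out of ten that misses by 1.3 kcal/mol or less; the ranking is kept in 528 of 597 ranked pairs; one reaction energy alone shifts by 7.4 kcal/mol in the median, at least double the 0.6 kcal/mol of a difference; the 1.3 kcal/mol reflects how the differences scatter, not how accurate either level is.

In this pair the difference changes by 2.6 kcal/mol, outside the rule's 1.3 kcal/mol; the ranking that can be given at B3LYP/def2-SVP, with the hydrogen member lower, is too close to call at B3LYP-D3(BJ)/def2-SVP.

How often such an estimate holds was counted on some computed cases of the class; for further cases it may hold less often.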